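On the left of `C/[N:6]=[CH:5]/[C:2](=O)[CH3:8]>>C[N:6]1[C:2](=O)[CH:5]1[CH3:8]`, a methyl group sits on N6, a hydrogen on C5, and C2 carries a carbonyl oxygen and the methyl carbon C8. A carbon-carbon bond forms, a carbon-nitrogen bond forms, a carbon-carbon bond breaks and a carbon-nitrogen double bond becomes a single bond: this step and the other members of its class, steps that start from one molecule, taken from a public data set and computed anew, share this pattern of bonds. In the steps of one class the same bonds change and the same ones share an atom; the members have at most 10 non-hydrogen atoms.

What kind of molecule is the reactant? It is an open chain that joins an imine to a ketone: N6 is double-bonded to C5, and C5 is bonded directly to the carbonyl carbon C2. N6 and C2 stand on either side of C5, each one bond away from it. C8 stands one bond away from C2 and two bonds away from C5.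

Which bonds change? At the methyl carbon, C8-C2 breaks and C8-C5 forms, in the same step. At nitrogen, C2-N6 forms and C5-N6 drops to a single bond.

Which atoms make up the ring at the saddle point? The reacting atoms C8, C5, N6 and C2 form a ring of four atoms there.

What is new in the product? It holds a three-membered ring of N6, C2 and C5. N6 bears a methyl group beside its two ring bonds, C2 bears the carbonyl oxygen, and C5 bears a hydrogen and the methyl group C8.

Both barriers count from the minimum at the reactant end of the path, at B3LYP-D3(BJ)/def2-SVP in the gas phase, with geometries and harmonic frequencies of that level; in this class one molecule passes through the saddle point. No vibration is ever at rest; what all of them keep at absolute zero is the zero-point energy, and its change enters the barrier. This step's barrier is 79.6 kcal/mol in electronic energy and 77.0 kcal/mol with zero-point energy: a correction of -2.6 kcal/mol. 99 steps counted for the class: a median correction of -2.4 kcal/mol, four in five between -3.3 kcal/mol and -1.5 kcal/mol; this step's correction lies inside that range. To estimate a further step of this class, take 2.4 kcal/mol off its electronic barrier and expect to be within 0.9 kcal/mol, as for at least four in five counted steps. The rule's answer for this step is 77.2 kcal/mol, the calculated barrier 77.0 kcal/mol; they part by 0.2 kcal/mol: inside the margin.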